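Student: How high is the barrier for this hydrogen move, and which of its several numbers should I quote?

Tutor: Begin with the drawing: `C=C(c1ccoc1)/[CH:3]=[CH:7]\[CH:6]=[CH:8]/[CH3:1]>>C=C(c1ccoc1)[CH2:3]/[CH:7]=[CH:6]\[CH:8]=[CH2:1]`. On the left, C1 is the carbon of a methyl group, bonded to C8. At the other end of the chain, C3 is bonded to the carbon that bears a methylene end and the furan ring. Between them, C7 and C6 carry only hydrogen. On the right, C3 carries two hydrogens and C1 has become a methylene end.

So H1 leaves C1 and arrives at C3: the H1-C1 bond breaks and the H1-C3 bond forms. C1-C8 and C6-C7 each rise to a double bond, while C8-C6 and C7-C3 each drop to a single bond. As drawn, from left to right, this step is a [1,5]-sigmatropic hydrogen shift.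

What would one expect from the structures alone? The forecaster reasoned that the Z arrangement of the double bonds would bring C1 and C3 close. It concluded that no isomerization would be needed beforehand. It also reasoned that a carbon-hydrogen bond would have to be partly broken while the double bonds reorganised. The forecaster argued that saturating C3 would cut the remaining diene off from the furan-bearing alkene. It expected a terminal double bond at C1 to replace an internal, methyl-substituted one. The forecaster concluded that both changes would make the product less stable than the reactant. It expected that uphill reaction energy to raise the barrier somewhat.

Now for numbers. To keep them straight, unless the sentence names something else, read every energy as electronic energy at ωB97M-V/def2-TZVP on geometries from B3LYP-D3(BJ)/def2-SVP in the gas phase and every barrier as measured from the reactant at its lowest located minimum.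

Starting from the bare electronic energy, the calculation finds a 40.7 kcal/mol barrier at ωB97M-V/def2-TZVP//B3LYP-D3(BJ)/def2-SVP in the gas phase, in electronic energy, above the reactant at its lowest located minimum. On the height of this climb, the blind forecast of 35.0 kcal/mol for the barrier in electronic energy above the reactant at its lowest located minimum at ωB97M-V/def2-TZVP//B3LYP-D3(BJ)/def2-SVP in the gas phase proved 5.7 kcal/mol too low.

The same saddle point carries a different number for each kind of energy, so take them in turn. Zero-point energy comes first, with a 37.8 kcal/mol barrier at ωB97M-V/def2-TZVP//B3LYP-D3(BJ)/def2-SVP in the gas phase, in electronic energy with zero-point energy, above the reactant at its lowest located minimum. Next stands a 37.0 kcal/mol barrier at ωB97M-V/def2-TZVP//B3LYP-D3(BJ)/def2-SVP in the gas phase, in enthalpy, above the reactant at its lowest located minimum.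

The free energy of activation is the difference in free energy between the saddle point and the reactant. In its plain harmonic form, the step has a 39.1 kcal/mol barrier at ωB97M-V/def2-TZVP//B3LYP-D3(BJ)/def2-SVP in the gas phase, in free energy (harmonic, 1 atm), above the reactant at its lowest located minimum. Treating the low modes differently brings a 38.8 kcal/mol barrier at ωB97M-V/def2-TZVP//B3LYP-D3(BJ)/def2-SVP in the gas phase, in free energy (low modes after Grimme, 1 atm), above the reactant at its lowest located minimum. Changing the standard state as well leaves us with a 38.8 kcal/mol barrier at ωB97M-V/def2-TZVP//B3LYP-D3(BJ)/def2-SVP in the gas phase, in free energy (low modes after Grimme, 1 M), above the reactant at its lowest located minimum.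

Where does the step lead? The path shows a reaction energy of 3.3 kcal/mol at B3LYP-D3(BJ)/def2-SVP in the gas phase, in electronic energy, between the minima at the two ends of the path. The step has a reaction energy of 1.8 kcal/mol at ωB97M-V/def2-TZVP//B3LYP-D3(BJ)/def2-SVP in the gas phase, in electronic energy, between the minima at the two ends of the path. The calculation gives a reaction energy of 1.8 kcal/mol at ωB97M-V/def2-TZVP//B3LYP-D3(BJ)/def2-SVP in the gas phase, in electronic energy, between the reactant and the product, each at its lowest located minimum. The blind forecast of 6.0 kcal/mol for the reaction energy in electronic energy between the reactant and the product, each at its lowest located minimum at ωB97M-V/def2-TZVP//B3LYP-D3(BJ)/def2-SVP in the gas phase proved 4.2 kcal/mol too high.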